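In `CC(C)[C@H:7]([C:2]#[CH:6])[O:9][CH:3]=[CH2:1]` the carbon C7 carries three groups beside its hydrogen: an isopropyl group, the ethynyl unit made of C2 and C6, and the ether oxygen O9. On the other side O9 bears a vinyl group, C3 joined to the terminal methylene C1. The product `CC(C)[CH:7]=[C:2]=[CH:6][CH2:1][CH:3]=[O:9]` is an aldehyde with an allene. To get there, C1-C6 forms and O9-C7 breaks, while C3-O9 rises to a double bond, C7-C2 rises to a double bond, C1-C3 drops to a single bond, and C2-C6 goes from triple to double. The reacting atoms form a ring of six atoms at the transition state.

From the structures alone, the forecaster reasoned that bond making and bond breaking would go hand in hand and that no separation of charge would be needed. It thought the alkyne end a less willing partner than an alkene end would be, and it expected the linear alkyne to sit uneasily in the ring. The isopropyl group was thought to count for little either way. The forecaster argued that the oxygen lone pairs would weaken the bond to be broken. For the reaction energy, the forecaster reasoned that the new carbonyl group should pay well, while the allene was expected to take back part of the gain.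

A convention comes before any number: barriers are counted from the reactant at its lowest located minimum; unless something else is named they are given in electronic energy, in the gas phase, at ωB97M-V/def2-TZVP//B3LYP-D3(BJ)/def2-SVP. For this saddle point the calculation finds a 32.8 kcal/mol barrier in electronic energy above the reactant at its lowest located minimum at ωB97M-V/def2-TZVP//B3LYP-D3(BJ)/def2-SVP in the gas phase. Against that value, the blind forecast of 28.0 kcal/mol for the barrier in electronic energy above the reactant at its lowest located minimum at ωB97M-V/def2-TZVP//B3LYP-D3(BJ)/def2-SVP in the gas phase lies 4.8 kcal/mol under the calculated value. The blind forecast of -16.0 kcal/mol for the reaction energy in electronic energy between the separate, relaxed molecules of the two sides at ωB97M-V/def2-TZVP//B3LYP-D3(BJ)/def2-SVP in the gas phase lies 4.0 kcal/mol over the calculated value.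

The same saddle point can be quoted in other kinds of energy. Zero-point energy is the vibrational energy that a molecule keeps even in its lowest vibrational state. Its effect is this: going from electronic energy to electronic energy with zero-point energy at B3LYP-D3(BJ)/def2-SVP in the gas phase lowers the barrier, counted from the reactant at its lowest located minimum, by 1.8 kcal/mol. One kind further, going from electronic energy to enthalpy at B3LYP-D3(BJ)/def2-SVP in the gas phase lowers the barrier, counted from the reactant at its lowest located minimum, by 2.0 kcal/mol. In harmonic free energy the result is a 31.3 kcal/mol barrier in free energy (harmonic, 1 atm) above the reactant at its lowest located minimum at ωB97M-V/def2-TZVP//B3LYP-D3(BJ)/def2-SVP in the gas phase. With the low modes treated after Grimme, the climb comes out as a 31.4 kcal/mol barrier in free energy (low modes after Grimme, 1 atm) above the reactant at its lowest located minimum at ωB97M-V/def2-TZVP//B3LYP-D3(BJ)/def2-SVP in the gas phase. Changing the standard state leaves a 31.4 kcal/mol barrier in free energy (low modes after Grimme, 1 M) above the reactant at its lowest located minimum at ωB97M-V/def2-TZVP//B3LYP-D3(BJ)/def2-SVP in the gas phase.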